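Student: when somebody quotes the barrier of this rearrangement, which number do they mean?

Tutor: Let us begin with the drawing, `CCC(=O)/[CH:8]=[CH:2]/[CH2:6][O:9][C:7]#[N:3]>>CCC(=O)[C@@H:8]([CH:2]=[CH2:6])[N:3]=[C:7]=[O:9]`. C8 and C2 are the two alkene carbons. C8 carries the propanoyl group, and C2 is joined to the methylene C6. C6 is bonded to O9, and O9 carries the cyano carbon C7 with its nitrogen N3. In the step N3-C8 forms and O9-C6 breaks. C6-C2 and C7-O9 rise to double bonds, N3-C7 drops from a triple to a double bond, and C2-C8 drops to a single bond. The reacting atoms form a ring of six atoms at the saddle point.

From the structures alone, the forecaster reasoned that the nitrogen end should attack the alkene carbon C8 readily and that the carbon-oxygen bond should be weak. It reasoned that the ketone next to C8 would draw electron density from that carbon, so the barrier should come out somewhat raised against that of a plain allyl cyanate. The product linkage was expected to be the more stable one, so the forecaster expected a strongly downhill step. It thought that the lost conjugation with the ketone would take something away from that energy release.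

Now a convention is needed: unless something else is named, an energy here is an electronic energy at ωB97M-V/def2-TZVP on geometries from B3LYP-D3(BJ)/def2-SVP in the gas phase, and a barrier is counted from the reactant at its lowest located minimum. With that convention the calculation finds a 19.1 kcal/mol barrier in electronic energy above the reactant at its lowest located minimum at ωB97M-V/def2-TZVP//B3LYP-D3(BJ)/def2-SVP in the gas phase. On the height of the climb, the blind forecast of 25.0 kcal/mol for the barrier in electronic energy above the reactant at its lowest located minimum at ωB97M-V/def2-TZVP//B3LYP-D3(BJ)/def2-SVP in the gas phase was 5.9 kcal/mol too high. The two sides are separated by a reaction energy in electronic energy between the separate, relaxed molecules of the two sides at ωB97M-V/def2-TZVP//B3LYP-D3(BJ)/def2-SVP in the gas phase that comes to -26.2 kcal/mol. The blind forecast of -23.0 kcal/mol for the reaction energy in electronic energy between the separate, relaxed molecules of the two sides at ωB97M-V/def2-TZVP//B3LYP-D3(BJ)/def2-SVP in the gas phase was 3.2 kcal/mol too high.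

The same saddle point can be quoted in other kinds of energy. With the vibrational ground level included, going from electronic energy to electronic energy with zero-point energy at B3LYP-D3(BJ)/def2-SVP in the gas phase moves the barrier, counted from the reactant at its lowest located minimum, by 1.0 kcal/mol, which counts as about the same. The enthalpy of activation is the difference in heat content between saddle point and reactant, thermal terms included. For this step, going from electronic energy to enthalpy at B3LYP-D3(BJ)/def2-SVP in the gas phase lowers the barrier, counted from the reactant at its lowest located minimum, by 1.5 kcal/mol. The harmonic treatment yields a 19.5 kcal/mol barrier in free energy (harmonic, 1 atm) above the reactant at its lowest located minimum at ωB97M-V/def2-TZVP//B3LYP-D3(BJ)/def2-SVP in the gas phase. A different handling of the soft vibrations leaves an 18.9 kcal/mol barrier in free energy (low modes after Grimme, 1 atm) above the reactant at its lowest located minimum at ωB97M-V/def2-TZVP//B3LYP-D3(BJ)/def2-SVP in the gas phase. The standard state is the next setting, and there one obtains an 18.9 kcal/mol barrier in free energy (low modes after Grimme, 1 M) above the reactant at its lowest located minimum at ωB97M-V/def2-TZVP//B3LYP-D3(BJ)/def2-SVP in the gas phase.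

The remaining choice is the starting point of the count, and from the other one the computed path has an 18.8 kcal/mol barrier in electronic energy above the minimum at the reactant end of the path at ωB97M-V/def2-TZVP//B3LYP-D3(BJ)/def2-SVP in the gas phase.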